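Which groups sit on the reacting atoms of this step, `[cH:11]1[cH:9][n:7][n:4][cH:1][n:2]1.CC(=O)[C:5](C)=[CH2:6]>>CC(=O)[C@:5]1(C)[C@@H:1]2[N:4]=[N:7][C@@H:9]([CH:11]=[N:2]2)[CH2:6]1`? The step drawn here, read from left to right, is a Diels-Alder reaction of an azine with an alkene. Take the atoms one at a time and read each off the drawing.

The azine `[cH:11]1[cH:9][n:7][n:4][cH:1][n:2]1` is a six-membered ring of three carbons and three nitrogens, with N7 and N4 side by side. Its two reacting carbons are C1 and C9, and each carries one hydrogen and no other group. What stands next to C1? Two ring nitrogens, N4 and N2. What stands next to C9? The ring nitrogen N7 on one side and C11 on the other, and C11 carries a hydrogen as well.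

Now the alkene `[CH2:6]=[C:5](C)C(C)=O`. Its double bond runs between C5 and C6. C6 is a methylene end, with two hydrogens and no other group. C5 carries two groups, a methyl group and an acetyl group, and the carbonyl carbon of that acetyl group stands directly on this reacting atom.

Which atoms join up? You read that from the product `CC(=O)[C@@:5]1(C)[CH2:6][C@@H:9]2[CH:11]=[N:2][C@H:1]1[N:4]=[N:7]2`. C9-C6 forms, and C1-C5 forms. The methylene end goes to C9, and the carbon with the methyl and acetyl groups goes to C1.

What happens to the bonds already there? N7-N4 rises to a double bond. C11-N2 rises to a double bond. C9-N7 drops to a single bond, N4-C1 drops to a single bond, C11-C9 drops to a single bond, and C1-N2 drops to a single bond. In the alkene part, C6-C5 drops to a single bond. Every one of these links stays in place, and all three nitrogens stay in the product.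

What have you got at the end? A bicyclic molecule with C1 and C9 as its bridgeheads, each still with its hydrogen. Three bridges of two atoms each run between them: N4 and N7, joined by their double bond; N2 and C11, joined by theirs; and C5 and C6, joined by a single bond. The methyl and acetyl groups stay on C5, and C6 keeps its two hydrogens.

A bond's progress is the share made of its change in Wiberg bond order from end to end of the path; the energies, electronic, in the gas phase, at B3LYP-D3(BJ)/def2-SVP, count from the complex of the two partners. The barrier comes to 23.2 kcal/mol, the reaction energy to -2.1 kcal/mol. The saddle point has C9-C6 at 2.02 Å (bond order 0.48) and C1-C5 at 2.23 Å (bond order 0.33). 44%: so far, on the mean, the two forming bonds have come at the saddle point; over 210 steps of the class, computed alike, the median is 42%, and the middle eight tenths run from 39% to 44%: this step lies at the upper edge of that span, within a point of its end. Of these steps the half with a reaction energy of -7.0 kcal/mol or under has its saddle points at a median of 41%, the other half at 43%: in this class the bonds have come less far at the saddle points of the more downhill steps; this step is of the less downhill half. Its class beside two others computed alike, in the order of their median reaction energies; each gives that median and the median of how far the bonds have come at the saddle points: 165 steps of the kind a Curtius rearrangement: -47.7 kcal/mol, 35%; 36 steps of the kind a transfer of two hydrogens from an amine borane to an imine: -19.1 kcal/mol, 38%; this step's own class, 210 steps: -7.0 kcal/mol, 42%. Within 3 points of the median of this step's class: there lie eight of ten or more of its steps, and so much a next step of the class has to allow for; less far the more downhill that next step is. For steps of this kind the more reliable ωB97M-V/def2-TZVP puts the reaction energy about 6 kcal/mol lower than B3LYP-D3(BJ)/def2-SVP does, which would make it about -8 kcal/mol for this step. At ωB97M-V/def2-TZVP the median reaction energy for this step's class would be about -13 kcal/mol in place of -7.0 kcal/mol. At ωB97M-V/def2-TZVP the median reaction energy for the Curtius rearrangement would be about -56 kcal/mol in place of -47.7 kcal/mol.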